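In `CS[C:6](=[S:5])[O:1][C@H:3](C(F)(F)F)[CH2:7][N+](=O)[O-]>>CS[C:6]([SH:5])=[O:1].O=[N+]([O-])/[CH:7]=[CH:3]/C(F)(F)F` one bond has to be made, H7-S5, and two have to be broken, H7-C7 and C3-O1. The step drawn here, read from left to right, is a Chugaev elimination. The reactant is a xanthate ester. Its C6 carries the thione sulfur S5, the methylthio group and O1, and O1 links C6 to C3. C3 is a stereocentre that bears one hydrogen and the trifluoromethyl group. Its neighbour C7 is a methylene carbon that bears the nitro group and two hydrogens, one of which is H7. H7 passes from C7 to S5 as O1 parts from C3, and at the saddle point the reacting atoms form a ring of six atoms. On the sulfur-bearing fragment, O1-C6 rises to a double bond and C6-S5 drops to a single bond, which makes S5 a thiol sulfur bearing H7. In the other product, C7-C3 rises to a double bond, with the nitro group on C7 and the trifluoromethyl group on C3 trans to each other. Counted from the reactant at its lowest located minimum: electronic energies, gas phase, geometries from B3LYP-D3(BJ)/def2-SVP throughout. Between B3LYP-D3(BJ)/def2-SVP and B3LYP-D3(BJ)/def2-TZVP this step's barrier moves by -2.3 kcal/mol: from 37.3 kcal/mol to 35.0 kcal/mol. In its class, 224 steps computed alike, the same change comes to -1.6 kcal/mol in the median and to between -2.6 kcal/mol and -0.9 kcal/mol in eight of ten: this step lies inside that span. Take the barrier at B3LYP-D3(BJ)/def2-SVP of a next step computed alike and add the median of its class; the barrier at B3LYP-D3(BJ)/def2-TZVP should lie within 1.0 kcal/mol of that: for eight of ten or more of the counted steps the allowance was enough. With nothing added this step's barriers at B3LYP-D3(BJ)/def2-SVP and at B3LYP-D3(BJ)/def2-TZVP lie 2.3 kcal/mol apart; once the median is added the distance is 0.7 kcal/mol (the sum: 35.7 kcal/mol): within the allowance. This step belongs to the 224 steps counted.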